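Notes to self on the ring contraction of `O=[C:1]1[NH:6]C[C@@H:9]1O` to `O=C[C@]1(O)CN1`. The forecaster's first thought on seeing the structures was a double swap across one carbon-carbon bond: it pictured the nitrogen walking from one carbon to its neighbour while the hydrogen would walk the opposite way.

What the drawing says, before any reasoning. The reactant is a four-membered lactam with a hydroxyl group on C9. The product is a three-membered ring with nitrogen in it, carrying a formyl group and the same hydroxyl group on C9. The bond C9-H9 breaks and the bond C1-H9 forms. The bond N6-C1 breaks and the bond C9-N6 forms. Labelled, the whole step is `O=[C:1]1[NH:6]C[C@@H:9]1O>>O=[CH:1][C@:9]1(O)C[NH:6]1`.

On the barrier, the forecaster reasoned that breaking the amide bond would cost the delocalisation of the nitrogen lone pair into the carbonyl group. It reasoned that the new bond to nitrogen would have to be made at a sharply bent angle while the old ring is still partly there. It thought the migrating hydrogen would have to bridge two carbons in a tight arrangement in the same moment. The forecaster judged that the hydroxyl group would help a little by supporting positive character on its carbon, but that this help should fall short of the costs. A very high climb was expected.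

On the look of the saddle point, the forecaster argued that the product should lie above the reactant, since the amide delocalisation would be gone and the small-ring penalty would stay. It inferred that the transition state would be late. The hydrogen was expected to be past the midpoint of its transfer, and the amide bond was expected to be stretched a long way.

Now the calculation. At the saddle point the reacting atoms form a ring of four atoms. Start with the hydrogen on its old carbon: the optimised path has C9-H9 measuring 1.11 Å at the reactant end of the path and then C9-H9 measuring 1.88 Å at the transition state. The forecast of 1.35 Å for C9-H9 came out 0.53 Å too short. Next the amide bond, where the geometries show N6-C1 measuring 1.37 Å at the reactant end of the path and N6-C1 measuring 1.63 Å at the transition state. For this length, the forecast of 2.05 Å for N6-C1 came out 0.42 Å too long.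

How far has each bond come? A convention for that: the bond orders are of Wiberg's kind, in the IAO basis and the charges are IAO charges, at B3LYP-D3(BJ)/def2-SVP. For the two bonds to hydrogen, C9-H9 stands at 86% of its change in bond order at the transition state, and C1-H9 stands at 79% of its change in bond order. For the two bonds to nitrogen, N6-C1 stands at 40% of its change in bond order, and C9-N6 stands at 15% of its change in bond order. Over the set, on average the four forming and breaking bonds stand at 55% of their change in bond order. Regarding the position of the saddle point, the blind forecast that the transition state would be late does not hold: the transition state is central.

Last the energy, with its convention: the level is ωB97M-V/def2-TZVP//B3LYP-D3(BJ)/def2-SVP in the gas phase and the energies are given in electronic energy, unless something else is named; a barrier is counted from the minimum at the reactant end of the path. The computed climb is a barrier of 76.6 kcal/mol in electronic energy above the minimum at the reactant end of the path at ωB97M-V/def2-TZVP//B3LYP-D3(BJ)/def2-SVP in the gas phase. The blind forecast of 68.0 kcal/mol for the barrier in electronic energy above the minimum at the reactant end of the path at ωB97M-V/def2-TZVP//B3LYP-D3(BJ)/def2-SVP in the gas phase came out 8.6 kcal/mol too low.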